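The bonds to be made and broken stand in the labels of `N#CCC[CH2:3][c:7]1[n:6][o:2][c:5](=O)[o:1]1>>N#CCC[CH2:3][N:6]=[C:7]=[O:1].O=[C:5]=[O:2]`. C3-N6 forms, while C3-C7, N6-O2 and C5-O1 break. C7-O1 rises to a double bond, and O2-C5 rises to a double bond. Read along the chain: the methylene carbon C3 starts on the ring carbon C7 and ends on N6, so the chain with its cyano group changes its point of attachment from carbon to nitrogen. The ring of the reactant has five atoms, and no ring is left on the right-hand side. One product is the open chain ending in N6, C7 and O1; the other is carbon dioxide, built from C5, O2 and the oxygen that C5 carries outside the ring.

As drawn, from left to right, this step is a loss of carbon dioxide from a dioxazolone to an isocyanate (the Lossen type).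

The calculation treats all these changes as one step with one saddle point. That saddle point and the minima on both sides were optimised at B3LYP-D3(BJ)/def2-SVP, and every other level here is a single point on those geometries. How high is the barrier of this step, and how far does that number differ from level to level? Which way does each change of level move it, and by how much? Does the reaction energy differ from level to level as well?

What follows is electronic energy at B3LYP-D3(BJ)/def2-SVP in the gas phase wherever nothing else is named, with each barrier counted from the reactant at its lowest located minimum.

Four single points need a look, and their shifts come ahead of the barriers themselves. In electronic energy in the gas phase, the change from B3LYP-D3(BJ)/def2-SVP to B3LYP/6-31G(d)//B3LYP-D3(BJ)/def2-SVP moves the barrier, counted from the reactant at its lowest located minimum, by 0.7 kcal/mol, which counts as about the same. The next two levels share the name of one functional and carry two basis sets. In electronic energy in the gas phase, the change from B3LYP-D3(BJ)/def2-SVP to PBE0-D3(BJ)/def2-SVP//B3LYP-D3(BJ)/def2-SVP raises the barrier, counted from the reactant at its lowest located minimum, by 7.8 kcal/mol. For the second of this pair, in electronic energy in the gas phase, the change from B3LYP-D3(BJ)/def2-SVP to PBE0-D3(BJ)/def2-TZVP//B3LYP-D3(BJ)/def2-SVP raises the barrier, counted from the reactant at its lowest located minimum, by 5.5 kcal/mol. The last level carries a functional's name and a basis set of its own. In electronic energy in the gas phase, the change from B3LYP-D3(BJ)/def2-SVP to ωB97X-D/6-311+G(d,p)//B3LYP-D3(BJ)/def2-SVP raises the barrier, counted from the reactant at its lowest located minimum, by 1.4 kcal/mol.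

What, then, are the barriers themselves? The geometry's own level serves as the reference, and there the step has a 39.8 kcal/mol barrier in electronic energy above the reactant at its lowest located minimum at B3LYP-D3(BJ)/def2-SVP in the gas phase. In the same order of levels, the opening single point gives a 39.1 kcal/mol barrier in electronic energy above the reactant at its lowest located minimum at B3LYP/6-31G(d)//B3LYP-D3(BJ)/def2-SVP in the gas phase. The first of the pair stands at a 47.6 kcal/mol barrier in electronic energy above the reactant at its lowest located minimum at PBE0-D3(BJ)/def2-SVP//B3LYP-D3(BJ)/def2-SVP in the gas phase. The second of the pair stands at a 45.3 kcal/mol barrier in electronic energy above the reactant at its lowest located minimum at PBE0-D3(BJ)/def2-TZVP//B3LYP-D3(BJ)/def2-SVP in the gas phase. The list closes with a 41.2 kcal/mol barrier in electronic energy above the reactant at its lowest located minimum at ωB97X-D/6-311+G(d,p)//B3LYP-D3(BJ)/def2-SVP in the gas phase.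

Now the energy of the whole step, reactant against products. For the geometry's own level, the calculation arrives at a reaction energy in electronic energy between the separate, relaxed molecules of the two sides at B3LYP-D3(BJ)/def2-SVP in the gas phase that comes to -39.5 kcal/mol. The opening single point has a reaction energy in electronic energy between the separate, relaxed molecules of the two sides at B3LYP/6-31G(d)//B3LYP-D3(BJ)/def2-SVP in the gas phase that comes to -38.7 kcal/mol. The pair then comes with a reaction energy in electronic energy between the separate, relaxed molecules of the two sides at PBE0-D3(BJ)/def2-SVP//B3LYP-D3(BJ)/def2-SVP in the gas phase that comes to -33.7 kcal/mol and with a reaction energy in electronic energy between the separate, relaxed molecules of the two sides at PBE0-D3(BJ)/def2-TZVP//B3LYP-D3(BJ)/def2-SVP in the gas phase that comes to -35.1 kcal/mol. The last level has a reaction energy in electronic energy between the separate, relaxed molecules of the two sides at ωB97X-D/6-311+G(d,p)//B3LYP-D3(BJ)/def2-SVP in the gas phase that comes to -43.0 kcal/mol.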